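Notes for later. The forecaster had the drawn structures, the bonds that change, the level, the medium and the question; it had no number from the calculation. The step as drawn: `C[C:8](=[O:7])[O:5][C@:2]1(C(C)([C@@H](C[CH2:9]1)[C@H]1CCc2c(ccc(c2)O)C1)C)C#C>>CC1([C:2](C#C)=[CH:9]C[C@H]1[C@H]1CCc2cc(ccc2C1)O)C.[O:5]=[C:8](C)[OH:7]`. Read left to right, the step is a loss of acetic acid from an acetate.

Structures first. The reactant has a five-membered carbon ring. C2 in that ring carries the ethynyl group and the acetate oxygen O5. Its ring neighbours are C9 and a quaternary carbon with two methyl groups. C9 is a ring methylene, and H9 is one of its hydrogens. The phenol-bearing bicyclic substituent stands on the ring carbon beyond the quaternary one, and none of its bonds change. Two bonds break, C2-O5 and C9-H9, and one forms, O7-H9. In the product ring, C2-C9 becomes double, attached to the ethynyl group. In the acetic acid, O5-C8 rises to a double bond and C8-O7 drops to a single bond.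

Now the forecast. The forecaster pictured O7 reaching over to take H9 from C9. It expected a transition state with ion-pair character. The forecaster reasoned that C2 would carry substantial cationic charge there. The forecaster judged that the ethynyl group could delocalize that charge to some degree. It reasoned that inductive withdrawal by the ethynyl group would offset part of the gain. For the barrier, the forecaster reasoned that a tertiary acetate should need less than a simple primary one. It expected a further benefit from the propargylic position. For the geometry, the forecaster reasoned that the cationic character would make the carbon-oxygen bond the strongly stretched one. It expected C9-H9 to be stretched only moderately.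

Now the calculation. The source of both geometries and energies is the neural network potential OrbMol v2. The potential aims to copy ωB97M-V with def2-TZVPD. A small network trained on like steps at the potential's target DFT level corrected each electronic energy. Numbers mean gas-phase electronic energy, measured from the path's first minimum.

The reactant faces an activation barrier of 39.1 kcal/mol; the blind guess of 38.0 kcal/mol for the barrier ended up 1.1 kcal/mol too low. Then comes an energy of reaction of -1.8 kcal/mol from the first minimum to the last, the products staying together as one complex. The path started from one initial conformer.

On to the bonds, one at a time. The bond orders are Wiberg's, taken from GFN2-xTB. The acetate unit at the transition state shows a bond order of 1.43 for C8-O7 in the transition structure and a bond order of 1.49 for O5-C8. The ring side shows a bond order of 1.28 for C2-C9.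

Next, the bond that forms. The saddle point carries a bond order of 0.27 for O7-H9. Its distances are an O7-H9 distance of 1.40 Å in the transition state and an O7-H9 distance of 0.98 Å at the end of the path.

Now the carbon-oxygen bond that breaks. The saddle point has a bond order of 0.24 for C2-O5. Length comes next: a C2-O5 distance of 1.46 Å at the path's start and a C2-O5 distance of 2.13 Å at the saddle. The guess of 2.30 Å for C2-O5 ended up 0.17 Å too long.

That leaves C9-H9, with a bond order of 0.54 for C9-H9. The two distances to note are a C9-H9 distance of 1.09 Å at the reactant end of the path and a C9-H9 distance of 1.25 Å at the saddle point. For the hydrogen on C9, the forecast of 1.27 Å for C9-H9 proved 0.02 Å too long. Zero-point energy is missing from the electronic energies, while a hydrogen moves in this step.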